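Note to self on this step, as drawn: `CCC[NH2+:8][C@@](c1c(N)[n+]([O-])c(C)c(C)c1)([O-:2])OCC(F)(F)F.c1cc[c:3](=[O:1])[nH:7]c1>>c1(cc(c([n+]([O-])c1C)N)[C@@]([OH:2])([NH:8]CCC)OCC(F)(F)F)C.c1cc[c:3]([n:7]c1)[OH:1]`.

First thought on seeing the structures: the charge-separated substrate should be strongly destabilized. The forecaster reasoned that O2 would be a very strong base and that N8 would be a strong acid right beside it. The forecaster thought the trifluoroethoxy group and the aromatic ring should temper that base somewhat. Cancelling both charges should release a lot of energy, even after paying for turning the pyridone into its hydroxy tautomer. The forecaster concluded that this energy release should keep the barrier down for partners aligned beforehand. For the saddle point the forecaster reasoned that O2 was the driving force, so H7 should move first. H7 should sit mostly on O2 at the saddle point, with the ring left anion-like. Negative charge developing on O1 should then pull H8 from N8. The forecaster expected that second transfer to lag, so H8-O1 should be long at the saddle point, though shorter than a mere contact would be.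

The drawing shows a proton relay by way of 2-pyridone which converts a zwitterionic tetrahedral adduct into the neutral one.

Reading the drawing: in the substrate N8 bears a positive charge and O2 a negative one, both on the same carbon, and in the pyridone N7 carries H7 while O1 is doubly bonded to C3. In the products O2 carries the former H7, O1 carries the former H8, and the formal charges on N8 and O2 are gone. So O2-H7 and H8-O1 form, N8-H8 and N7-H7 break, and O1-C3 becomes single.

Both energies and geometries were computed with OrbMol v2, which is a neural network potential. Convention for these notes: the measure is gas-phase electronic energy, from the reactant-side minimum, if nothing else is said; in that minimum the molecules lie together as a single complex.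

Energy balance of the step: the calculation yields a reaction energy that comes to -2.5 kcal/mol between the two end minima, with the products still together as one complex. At this level, and between these two complexes, the step releases less energy than the forecaster expected.

How high is the saddle point? Computed, it sits at a 4.5 kcal/mol barrier. The blind forecast of 4.0 kcal/mol for the barrier was 0.5 kcal/mol too low. The barrier rests on one starting conformer.

Now the geometry, with reference lengths for the bonds in play. The reactant side shows N8-H8 at 1.04 Å at the reactant end and an N7-H7 distance of 1.05 Å at the path's reactant end. The product side supplies the yardstick for the new bonds, with O2-H7 of length 0.99 Å at the path's product end and an H8-O1 distance of 1.00 Å at the path's end.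

What do the two breaking bonds look like at the transition state? The optimised structure has N8-H8 at 1.11 Å at the saddle point and an N7-H7 distance of 1.34 Å in the transition structure.

The bond orders are Wiberg's, from GFN2-xTB. How far have the bonds come in that one picture? The breaking pair carries N8-H8 with a bond order of 0.68 in the transition state and N7-H7 with a bond order of 0.37. The carbonyl bond on the pyridone comes in as O1-C3 with a bond order of 1.37. The forming pair has O2-H7 with a bond order of 0.50 and H8-O1 with a bond order of 0.21.

Back to distances for the forming pair. The bond that H7 forms shows O2-H7 at 1.16 Å at the saddle. The forecast of 1.12 Å for O2-H7 came out 0.04 Å too short.

The remaining bond shows H8-O1 of length 1.46 Å at the saddle point. The forecast of 1.35 Å for H8-O1 was 0.11 Å too short. The potential mimics ωB97M-V/def2-TZVPD. A fit to DFT on like steps lowered the energy of the saddle point by three tenths of a kcal/mol.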